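`N#Cc1ccc([C@@:4]2(C(F)(F)F)[CH2:6][C:3](=O)[O:2]2)cc1>>N#Cc1ccc([C:4](C(F)(F)F)=[O:2])cc1.O=[C:3]=[CH2:6]`

`CC(=O)OC[C@:4]1(C(F)(F)F)[CH2:6][C:3](=O)[O:2]1>>CC(=O)OC[C:4](C(F)(F)F)=[O:2].O=[C:3]=[CH2:6]`

The pair shown is made of two reactions of a single class: from left to right as drawn, a [2+2] cycloreversion of a beta-lactone to a ketene and a carbonyl compound each time.

The single change between the two structures is the group on C4: a 4-cyanophenyl group in the 4-cyanophenyl member, an acetoxymethyl group in the acetoxymethyl member. The left-hand side of each reaction is one molecule, built on a four-membered ring of C4, C6, C3 and O2. In that ring, C3 carries a carbonyl oxygen, C6 is a methylene carbon, and C4 carries a trifluoromethyl group beside the group that varies. The right-hand side is two molecules: ketene, made of C6, C3 and the carbonyl oxygen of C3, and a ketone that holds C4 and O2.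

In both reactions the C6-C4 bond breaks and the O2-C3 bond breaks, and the ring is gone. C6-C3 rises to a double bond, and C4-O2 rises to a double bond.

The varied group stands directly on C4, an atom whose bonds change. On the left-hand side C4 is a ring carbon; on the right-hand side it is the carbonyl carbon of the ketone, and the ketene carries no part of the varied group. In the 4-cyanophenyl member a benzene ring carbon is bonded to C4, and the cyano group stands para to that carbon. In the acetoxymethyl member a methylene carbon is bonded to C4, and that carbon carries the oxygen of the acetate ester.

Which member has the lower, that is the more negative, reaction energy is said only for differences above 1.0 kcal/mol; right-hand side less left-hand side, taken between the separate, relaxed molecules of the two sides: that is either member's reaction energy; the four reaction energies are electronic energies, computed at B3LYP-D3(BJ)/def2-SVP; reactants and products keep their gas-phase structures, and the solvent model is applied to these in a single-point calculation. The 4-cyanophenyl member has a reaction energy of 31.4 kcal/mol in the gas phase, the acetoxymethyl member one of 36.4 kcal/mol; the two differ by 5.0 kcal/mol, with the 4-cyanophenyl member the lower. Taken in a conductor-like polarizable continuum model of acetonitrile, the reaction energy is 32.5 kcal/mol in the 4-cyanophenyl member's case and 35.6 kcal/mol in the acetoxymethyl member's; the difference comes to 3.1 kcal/mol, and the lower value belongs to the 4-cyanophenyl member. The difference, the acetoxymethyl member's reaction energy less the 4-cyanophenyl member's, is itself a reaction energy: that of a formal exchange, the acetoxymethyl member's reaction run forwards and the 4-cyanophenyl member's run backwards. The shifts from the gas phase to the conductor-like model of acetonitrile are +1.1 kcal/mol (the 4-cyanophenyl member) and -0.8 kcal/mol (the acetoxymethyl member); the difference between the two changes by 1.9 kcal/mol, from +5.0 kcal/mol to +3.1 kcal/mol. Within the class (170 counted pairs from 138 reactions), by size, reaction energies shift by 0.4 kcal/mol in the median and differences change by 0.5 kcal/mol; eight in ten differences change by no more than 1.0 kcal/mol; of 136 pairs with a lower member in the gas phase, that member is still the lower in the conductor-like model of acetonitrile in 129, the other one in none, and the call is too close in 7; that count includes this pair. Given a further pair from this class, the difference in the gas phase is kept as the estimate in the conductor-like model of acetonitrile, with 1.0 kcal/mol either way covering eight cases out of ten; in 129 of the 136 ranked pairs the lower member stays the same; here the difference is no steadier than a single reaction energy, whose median shift is 0.4 kcal/mol against 0.5 kcal/mol; the accuracy of the continuum model is not what these counts test. Carried over unchanged, this pair's difference would be off by 1.9 kcal/mol, outside the 1.0 kcal/mol allowed; in the gas phase as in the conductor-like model of acetonitrile, the lower reaction energy belongs to the 4-cyanophenyl member.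

How often such an estimate holds was counted on some computed cases of the class; for further cases it may hold less often.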